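Exam question: for the step `C[C@:7]1([CH:8]=O)[CH:3]=[CH:4][CH:9]=[C:5]1c1ccco1>>C[C:7]1=[CH:3][CH:4]=[CH:9][C@@:5]1(c1ccco1)[CH:8]=O`, how high is the barrier, how long are the two changing bonds at the transition state, and what kind of transition state is it?

The forecaster could see the two structures, the bonds that change, the level, the medium and the question, but it could see no number of the calculation.

The drawings settle the bookkeeping. In the reactant C7 is the saturated ring carbon: it carries the methyl group and the formyl carbon C8. Its ring neighbour C5 carries the furyl group and is part of the C5-C9 double bond, and the second ring double bond is C4-C3. In the product C5 is the saturated ring carbon and carries both the furyl group and the formyl group, while C7 stands in a ring double bond. The methyl group stays on C7 and the furyl group stays on C5 on both sides of the arrow. So C8-C7 breaks and C8-C5 forms. C7-C3 and C9-C4 rise to double bonds, and C5-C9 and C4-C3 drop to single bonds.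

The step drawn here, read from left to right, is a [1,5]-sigmatropic shift of an acyl group around a cyclopentadiene ring.

The forecaster reasoned that the carbonyl pi system of the formyl group could accept electron density from the diene during the migration. It also reasoned that the migrating carbon would need no inversion. From both points the forecaster concluded that the barrier should lie below that of an alkyl shift.

The position of the transition state was a separate question. The forecaster pictured the furyl group on the unsaturated carbon C5 of the reactant, conjugated with the ring diene. It reasoned that this conjugation would be lost once the furyl group stood on the saturated centre of the product. The forecaster judged that the product should be less stable than the reactant. It concluded that the transition state would be late, past the midpoint of the path.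

The lengths were expected to go with that position. The forecaster pictured C8 bridging C7 and C5 through two long partial bonds. It inferred that C8-C5 should be the shorter of the two, and that C8-C7 should be the longer.

Now to the calculation, and first to the energy. The level is ωB97M-V/def2-TZVP//B3LYP-D3(BJ)/def2-SVP in the gas phase, the energies are given in electronic energy and a barrier is counted from the reactant at its lowest located minimum, unless something else is named.

How high is the barrier? For this step the calculation gives a barrier of 30.7 kcal/mol at ωB97M-V/def2-TZVP//B3LYP-D3(BJ)/def2-SVP in the gas phase, in electronic energy, above the reactant at its lowest located minimum. The blind forecast of 24.0 kcal/mol for the barrier in electronic energy above the reactant at its lowest located minimum at ωB97M-V/def2-TZVP//B3LYP-D3(BJ)/def2-SVP in the gas phase proved 6.7 kcal/mol too low.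

How long are the partial bonds? The breaking bond enters the path as C8-C7 measuring 1.54 Å at the reactant end of the path. The optimised structure of the saddle point has C8-C7 measuring 1.98 Å at the transition state. The forecast of 2.25 Å for C8-C7 proved 0.27 Å too long.

The forming bond comes out of the path as C8-C5 measuring 1.55 Å at the product end of the path. The same optimised structure has C8-C5 measuring 1.93 Å at the transition state. The forecast of 2.15 Å for C8-C5 proved 0.22 Å too long.

The look of the transition state comes next, and for it the bond orders are of Wiberg's kind, in the IAO basis and the charges are IAO charges, at B3LYP-D3(BJ)/def2-SVP. The calculation has C8-C7 with a bond order of 0.37 at the transition state and C8-C5 with a bond order of 0.41. Across the ring the same structure has C7-C3 with a bond order of 1.36 and C9-C4 with a bond order of 1.48. Beside these stand C5-C9 with a bond order of 1.26 and C4-C3 with a bond order of 1.39.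

C8-C5 has made 44% of its change in bond order, and C8-C7 has made 62% of its change in bond order. The two forming and breaking bonds have made 53% of their change in bond order on average. The path runs in one stage. The blind forecast that the transition state would be late does not hold: this is a central transition state.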